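For the step `Cc1ccc([SiH2:6][CH2:8][C:1]#[N:5])cc1>>Cc1ccc([SiH2:6][N:5]=[C:1]=[CH2:8])cc1`, how high is the barrier and what does the transition state look like?

The forecaster pictured Si6 bridging C8 and N5 at once. As drawn, from left to right, this step is a 1,3 shift of silicon from carbon to nitrogen in alpha-silyl nitriles. In the drawn reactant, Si6 carries two hydrogens, the aryl ring with its methyl group, and C8. C8 is a methylene carbon joined to C1 of the cyano group. In the drawn product, Si6 sits on N5 and C8 is a terminal methylene end. Reading the two drawings side by side, Si6-C8 breaks and Si6-N5 forms. C8-C1 rises to a double bond, and C1-N5 is drawn triple on the left and double on the right.

The forecaster reasoned that silicon would readily accept a fifth partner and would tolerate long, partly formed bonds. It thought that nitrogen would be a better partner for silicon than a saturated carbon. The forecaster thought the need to break a reasonably strong silicon-carbon bond would weigh on the barrier. The forecaster expected the product to lie somewhat above the reactant in energy, and it inferred that the transition state would sit roughly midway along the path. The forecaster also expected a stretched silicon-carbon bond at that point, and it reasoned that the silicon-nitrogen bond would be well developed while the silicon-carbon bond would only be stretched. It put a figure on the barrier and on each of the two distances.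

The geometry comes first. In the calculation the departing bond begins as Si6-C8 at 1.92 Å at the reactant end of the path, and the optimised saddle point has Si6-C8 at 2.39 Å at the transition state. The forecast of 2.25 Å for Si6-C8 proved 0.14 Å too short, which counts as a hit. On the nitrogen side, the path ends with Si6-N5 at 1.76 Å at the product end of the path, and the saddle point has Si6-N5 at 2.25 Å at the transition state. The forecast of 2.05 Å for Si6-N5 proved 0.20 Å too short.

The next question is how far each bond has come at the saddle point, and for this charges are IAO charges and bond orders are Wiberg bond orders in the IAO basis, at B3LYP-D3(BJ)/def2-SVP. The two bonds to silicon stand at an Si6-N5 bond order of 0.23 at the transition state and an Si6-C8 bond order of 0.26. Along the chain from carbon to nitrogen, the same structure has a C8-C1 bond order of 1.30 and a C1-N5 bond order of 2.35.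

The charges can be read at both points of the path. Silicon goes with 0.80 e on Si6 at the reactant end of the path, then 0.96 e on Si6 at the transition state. The nitrogen it is heading for has -0.25 e on N5 at the reactant end of the path, then -0.35 e on N5 at the transition state. The carbon it departs from has -0.55 e on C8 at the reactant end of the path, then -0.55 e on C8 at the transition state.

Now the progress of the two bonds that silicon makes and breaks. Si6-N5 has made 26% of its change in bond order, and Si6-C8 has made 72% of its change in bond order. Si6-C8 is further along than Si6-N5 at the transition state. By this measure, the forecaster's guess that the silicon-nitrogen bond would be well developed while the silicon-carbon bond was only stretched does not hold. On average the two forming and breaking bonds stand at 49% of their change in bond order at the transition state, and the structure has a synchronicity of 0.52 at the transition state. The path has a single stage. The blind forecast that the transition state would be central holds: this is a central transition state.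

The energies remain, and unless the sentence names something else, read every energy as electronic energy at ωB97M-V/def2-TZVP on geometries from B3LYP-D3(BJ)/def2-SVP in the gas phase and every barrier as measured from the minimum at the reactant end of the path. Between the two structures in the question, the calculation gives a reaction energy of 9.5 kcal/mol between the minima at the two ends of the path, in electronic energy at ωB97M-V/def2-TZVP//B3LYP-D3(BJ)/def2-SVP in the gas phase. The climb to the saddle point comes out as a barrier of 50.6 kcal/mol above the minimum at the reactant end of the path, in electronic energy at ωB97M-V/def2-TZVP//B3LYP-D3(BJ)/def2-SVP in the gas phase. The blind forecast of 39.0 kcal/mol for the barrier in electronic energy above the minimum at the reactant end of the path at ωB97M-V/def2-TZVP//B3LYP-D3(BJ)/def2-SVP in the gas phase proved 11.6 kcal/mol too low.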